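The forecaster could see the drawn structures and the bonds that change, and it could see no number from the calculation. It could know no barrier, no length and no bond order. The reaction as drawn is `C[N+:8](=[CH2:4])[N-:7]C(=O)C(F)(F)F.CC(=O)[C:1](C)=[CH2:9]>>CC(=O)[C@@:1]1(C)[N:7](C(=O)C(F)(F)F)[N:8](C)[CH2:4][CH2:9]1`.

The step drawn here, read from left to right, is a 1,3-dipolar cycloaddition of an azomethine imine to an alkene.

Partner A is `[CH2:4]=[N+:8](C)[N-:7]C(=O)C(F)(F)F`, which bears C4, N7 and N8, and partner B is `[CH2:9]=[C:1](C)C(C)=O`, which bears C1 and C9. As drawn, partner A has a positive charge on N8 and a negative charge on N7. N8 carries a methyl group and is double-bonded to the methylene end C4, while N7 carries the trifluoroacetyl group. In partner B, C1 carries a methyl group and an acetyl group and is double-bonded to the methylene end C9.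

What changes in the drawing? Two bonds form, C4-C9 and N7-C1. In the same step C4-N8 and C9-C1 drop to single bonds. The product holds a five-membered ring with two neighbouring nitrogen atoms. In that ring C1 is bonded to N7, C9, the methyl carbon and the acetyl carbon.

What height should the barrier have? The forecaster reasoned that the trifluoroacetyl group would temper the nucleophilicity of N7 and keep the reaction from being very fast. It thought that the ketone would activate the alkene. It reasoned from the electronic mismatch of the two partners to a figure for the barrier.

How long should the forming bonds be at the transition state? The forecaster reasoned that C1 would be the difficult end because it carries both a methyl and an acetyl group. It also argued that N7 would be the pushier partner. It concluded that N7-C1 should stay long, and that C4-C9 should be the shorter of the two.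

Where on the path should the transition state sit? The forecaster pictured both forming bonds still long and the alkene only slightly pyramidalised. It concluded that the transition state should be early.

How high is the barrier in the calculation? Here unless something else is named, an energy here is an electronic energy at PBE0-D3(BJ)/def2-TZVP on geometries from B3LYP-D3(BJ)/def2-SVP in the gas phase, and a barrier is counted from the separated molecules. The path computed for this step runs through the exo saddle point. The geometry level itself offers a 5.2 kcal/mol barrier in electronic energy above the separated molecules at B3LYP-D3(BJ)/def2-SVP in the gas phase. The reference energy comes out as a 10.1 kcal/mol barrier in electronic energy above the separated molecules at PBE0-D3(BJ)/def2-TZVP//B3LYP-D3(BJ)/def2-SVP in the gas phase. The blind forecast of 12.5 kcal/mol for the barrier in electronic energy above the separated molecules at PBE0-D3(BJ)/def2-TZVP//B3LYP-D3(BJ)/def2-SVP in the gas phase was 2.4 kcal/mol too high.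

What lies between the two ends of the path? The two sides of the reaction are separated by a reaction energy of -42.6 kcal/mol in electronic energy between the separate, relaxed molecules of the two sides at PBE0-D3(BJ)/def2-TZVP//B3LYP-D3(BJ)/def2-SVP in the gas phase. How many stages does the path have? The path runs in one stage.

What do the forming bonds measure at the saddle point? The optimised structure has C4-C9 measuring 2.21 Å at the transition state. The forecast of 2.18 Å for C4-C9 was 0.03 Å too short, which counts as a hit. The same structure has N7-C1 measuring 2.40 Å. The forecast of 2.50 Å for N7-C1 was 0.10 Å too long, which counts as a hit. The finished ring has C4-C9 measuring 1.54 Å at the product end of the path and N7-C1 measuring 1.49 Å.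

What does it cost to bend the two molecules into that geometry? The electronic distortion energy of partner B at B3LYP-D3(BJ)/def2-SVP in the gas phase, 7.2 kcal/mol, is smaller than that of partner A, 22.3 kcal/mol. And between the distorted pair? The calculation finds an electronic interaction energy of -24.4 kcal/mol between the two distorted partners at the transition state at B3LYP-D3(BJ)/def2-SVP in the gas phase.

Which frontier pairing has the narrower gap? The gap from the HOMO of partner B to the LUMO of partner A at B3LYP-D3(BJ)/def2-SVP, 4.5 eV, is smaller than the gap from the HOMO of partner A to the LUMO of partner B at B3LYP-D3(BJ)/def2-SVP, 5.2 eV.

That leaves the position of the transition state on the path. Charges are IAO charges and bond orders are Wiberg bond orders in the IAO basis, at B3LYP-D3(BJ)/def2-SVP. The forming bonds stand at a bond order of 0.34 for C4-C9 at the transition state and a bond order of 0.18 for N7-C1. The two bonds drawn double in the reactants stand at a bond order of 1.42 for C4-N8 and a bond order of 1.55 for C9-C1. C4-C9 has covered 34% of the way to its product bond order, and N7-C1 has covered 18% of the way to its product bond order. The two forming bonds have made 26% of their change in bond order on average. The blind forecast that the transition state would be early holds: the transition state is early.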